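The nitrone `C1CC1[N+:3](=[CH2:9])[O-:6]` carries a cyclopropyl group on N3, which has a formal positive charge. O6, with a formal negative charge, is one end of the dipole, and the methylene carbon C9 is the other. The alkene `CO[C:8](C)=[CH2:7]` bears a methoxy group and a methyl group on C8, while C7 is a methylene end with no substituent. The step as drawn is `C1CC1[N+:3](=[CH2:9])[O-:6].CO[C:8](C)=[CH2:7]>>CO[C@:8]1(C)[CH2:9][N:3](C2CC2)[O:6][CH2:7]1`.

Reading the two sides against each other, C9 joins C8 and O6 joins C7, so C9-C8 and O6-C7 are the two bonds that form. C9-N3 drops to a single bond. C8-C7 drops to a single bond as well. The product is a ring of five atoms, running C8, C9, N3, O6, C7, with the methoxy and methyl groups on C8 and the cyclopropyl group on the ring nitrogen. The step drawn here, read from left to right, is a 1,3-dipolar cycloaddition of a nitrone to an alkene.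

The calculation locates an exo saddle point for this step, at which the reacting atoms form a ring of five atoms. Endo and exo go by the alkene's methyl group here, and not by its ether group. The saddle point and the minima on both sides were optimised at B3LYP-D3(BJ)/def2-SVP in the gas phase. The levels PBE0-D3(BJ)/def2-SVP and ωB97X-D/6-311+G(d,p) enter as single points on those structures. How high is the barrier at each of the three levels? By how much does the number differ from one level to another? What becomes of the reaction energy?

Energies are given in electronic energy at B3LYP-D3(BJ)/def2-SVP in the gas phase and a barrier is counted from the separated molecules, unless something else is named. With a different functional and a different basis set, in electronic energy in the gas phase, the change from B3LYP-D3(BJ)/def2-SVP to ωB97X-D/6-311+G(d,p)//B3LYP-D3(BJ)/def2-SVP raises the barrier, counted from the separated molecules, by 5.0 kcal/mol. The barriers themselves come next, in the same run of levels. The level of the optimisation gives a barrier that comes to 17.9 kcal/mol above the separated molecules, in electronic energy at B3LYP-D3(BJ)/def2-SVP in the gas phase. With the functional exchanged and the basis set kept, the step has a barrier that comes to 16.9 kcal/mol above the separated molecules, in electronic energy at PBE0-D3(BJ)/def2-SVP//B3LYP-D3(BJ)/def2-SVP in the gas phase. With both exchanged, the calculation arrives at a barrier that comes to 22.9 kcal/mol above the separated molecules, in electronic energy at ωB97X-D/6-311+G(d,p)//B3LYP-D3(BJ)/def2-SVP in the gas phase.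

Now the two ends of the path, the separate reactants and the ring product `CO[C@@]1(C)CON(C2CC2)C1`. The level of the optimisation gives a reaction energy of -23.2 kcal/mol between the separate, relaxed molecules of the two sides, in electronic energy at B3LYP-D3(BJ)/def2-SVP in the gas phase. The single point with the exchanged functional has a reaction energy of -29.9 kcal/mol between the separate, relaxed molecules of the two sides, in electronic energy at PBE0-D3(BJ)/def2-SVP//B3LYP-D3(BJ)/def2-SVP in the gas phase. The remaining single point comes to a reaction energy of -26.0 kcal/mol between the separate, relaxed molecules of the two sides, in electronic energy at ωB97X-D/6-311+G(d,p)//B3LYP-D3(BJ)/def2-SVP in the gas phase.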